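Look at what hangs on the chain in `CO[C:5](=[O:9])[CH-:3][N+:1]#[C:8]c1ccncc1>>CO[c:5]1[o:9][c:8](-c2ccncc2)[n:1][cH:3]1`: C5 is the carbonyl carbon of a methyl ester, with O9 as its carbonyl oxygen, and C8 carries a pyridine ring, bonded through the ring carbon opposite the ring nitrogen. The step drawn here, read from left to right, is a ring closure of a C-acyl nitrile ylide to an oxazole. What is the molecule on the left? It is an open chain: C3 bears one hydrogen and the formal negative charge, N1 bears the formal positive charge, and N1 is drawn with a triple bond to C8. And the molecule on the right? It is an oxazole, its five-membered ring bearing a methoxy group and the pyridine ring. Where does the new bond fall, do you think? Look at the two ends of the chain: C8-O9 forms, and it closes the ring. Which bond is gone? None is lost outright, as every pair of atoms joined on the left stays joined on the right. Now write the ring with alternating single and double bonds, and you can read off the rest. C5-O9 drops to a single bond. C3-C5 rises to a double bond. C8-N1, triple on the left, is drawn double on the right. The formal charges on C3 and N1 are gone. The two reaction energies told here are taken between the reactant and the product, each at its lowest located minimum, as the product side's energy less the reactant side's; throughout this class one molecule becomes another; the level is B3LYP-D3(BJ)/def2-SVP in the gas phase, for geometries and harmonic frequencies too; each species counts as an ideal gas at 1 atm, 298.15 K; what is called the entropy term is minus the temperature times the change of entropy: plus where entropy is lost, minus where it is gained. A correction of +4.5 kcal/mol leads from this step's reaction energy of -24.7 kcal/mol in electronic energy to -20.2 kcal/mol in free energy. Of this correction +1.3 kcal/mol is zero-point energy and thermal enthalpy and +3.2 kcal/mol the entropy term. Class aside, over 17,607 computed steps in which one molecule becomes another, none larger than 26 non-hydrogen atoms, the middle one of the corrections is +0.1 kcal/mol; four in five stay between -1.6 kcal/mol and +3.1 kcal/mol; for any such step of a class not counted here the rule by the count of molecules lets the electronic reaction energy stand as the estimate; margin 3.0 kcal/mol. Counting this class alone, 54 steps give a median correction of +4.0 kcal/mol, four in five between +2.9 kcal/mol and +4.7 kcal/mol; the step told here stands inside that range. On a further step of the class the estimate of the reaction energy in free energy is its electronic reaction energy plus 4.0 kcal/mol, with a margin of 1.1 kcal/mol, that range's farthest reach from its median, which covers at least four in five of the counted steps; both margins are on the correction between the two kinds of energy, neither on the level's own error. On this step the rule by the count of molecules adds nothing: -24.7 kcal/mol against -20.2 kcal/mol computed, 4.5 kcal/mol apart, outside the count's margin of 3.0 kcal/mol. The class's rule yields -24.7 kcal/mol plus 4.0 kcal/mol, that is -20.7 kcal/mol, and leaves 0.5 kcal/mol to the computed -20.2 kcal/mol: inside the class's margin of 1.1 kcal/mol; of the two the class's rule lands nearer. B3LYP-D3(BJ)/def2-SVP puts this step's electronic reaction energy too high: on the same geometries ωB97M-V/def2-TZVP gives -32.2 kcal/mol.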